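What barrier, what lengths of the two forming bonds at the transition state and what position of that transition state along the path belong to the step `CC[C:2]#[N+:5][N-:6]C.CS(=O)(=O)[C:1](C)=[CH2:8]>>CC[C:2]1=[N:5][N:6](C)[C@@:1](C)(S(C)(=O)=O)[CH2:8]1`?

On seeing the structures, the forecaster thought that the dipole would be electron-rich and that the sulfonyl group would leave the alkene electron-poor. As drawn, from left to right, this step is a 1,3-dipolar cycloaddition of a nitrile imine to an alkene. Partner A is `CC[C:2]#[N+:5][N-:6]C`, which bears C2, N5 and N6, and partner B is `[CH2:8]=[C:1](C)S(C)(=O)=O`, which bears C1 and C8. In the drawing, C2 carries the ethyl group, N6 carries the methyl group and the formal negative charge, C1 carries a methyl group and the methylsulfonyl group, and C8 is an unsubstituted methylene end. Two new bonds form, C2-C8 and N6-C1. The product holds a ring of five atoms: C2, N5, N6, C1 and C8.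

The forecaster expected the main interaction to run from the filled orbital of the dipole to the empty orbital of the alkene. It reasoned that the largest coefficients of these orbitals would sit on C2 and on C8, so C2-C8 should be the shorter contact at the transition state. It argued that the methyl and sulfonyl groups on C1 would keep N6 at a distance, so N6-C1 should be the clearly longer contact. The forecaster thought that partner A should pay a small distortion cost and that the orbital match with partner B should be good. It expected the load on C1 and the lost conjugation between the alkene and the sulfonyl group to add to the barrier. It reasoned from these terms to a single figure for the electronic barrier. It reasoned that the forming bonds would still be long against their final lengths and that the dipole would be only slightly bent, so the transition state should lie early on the path.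

Now the optimised saddle point. The calculation has C2-C8 at 2.26 Å at the transition state. The forecast of 2.20 Å for C2-C8 is 0.06 Å shorter than the calculated value and counts as a hit. On the nitrogen side the structure shows N6-C1 at 2.56 Å. The forecast of 2.60 Å for N6-C1 is 0.04 Å longer than the calculated value and counts as a hit. In the finished ring the computed structure has C2-C8 at 1.51 Å at the product end of the path and N6-C1 at 1.45 Å.

The next question is the energy of the step. What follows is electronic energy at ωB97M-V/def2-TZVP on geometries from B3LYP-D3(BJ)/def2-SVP in the gas phase, with each barrier counted from the separated molecules, wherever nothing else is named. The whole step carries a reaction energy that comes to -72.6 kcal/mol between the separate, relaxed molecules of the two sides, in electronic energy at ωB97M-V/def2-TZVP//B3LYP-D3(BJ)/def2-SVP in the gas phase. On the cost of reshaping each partner, the electronic distortion energy of partner B at B3LYP-D3(BJ)/def2-SVP in the gas phase, 5.1 kcal/mol, is smaller than that of partner A, 7.4 kcal/mol. Against these costs stands an electronic interaction energy of -20.0 kcal/mol between the two distorted partners at the transition state at B3LYP-D3(BJ)/def2-SVP in the gas phase. Counted from the complex, the saddle point carries a 5.6 kcal/mol barrier above the complex of the two partners, in electronic energy at ωB97M-V/def2-TZVP//B3LYP-D3(BJ)/def2-SVP in the gas phase. From the separated molecules, the calculation has a -1.1 kcal/mol barrier above the separated molecules, in electronic energy at ωB97M-V/def2-TZVP//B3LYP-D3(BJ)/def2-SVP in the gas phase. The blind forecast of 11.0 kcal/mol for the barrier in electronic energy above the separated molecules at ωB97M-V/def2-TZVP//B3LYP-D3(BJ)/def2-SVP in the gas phase lies 12.1 kcal/mol over the calculated value. The separated molecules first bind to a complex that lies 6.7 kcal/mol below them; the saddle point lies above that complex and below the separated molecules: hence the minus sign.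

What remains is the position of the saddle point on the path. The bond orders are of Wiberg's kind, in the IAO basis and the charges are IAO charges, at B3LYP-D3(BJ)/def2-SVP. Charge has moved between the partners at this point: partner A has given up 0.14 e of charge at the transition state, and partner B has taken up 0.14 e of charge at the transition state. Inside the partners, the saddle point shows a bond order of 2.08 for C2-N5 at the transition state, a bond order of 1.65 for C8-C1 and a bond order of 1.49 for N5-N6. For the new bonds, the bond order of C2-C8 at the transition state, 0.27, is larger than that of N6-C1, 0.17. Along the path N6-C1 lags behind C2-C8. C2-C8 has covered 25% of the way to its product bond order at the transition state, and N6-C1 has covered 15% of the way to its product bond order. The two forming bonds have made 20% of their change in bond order on average. The path has a single stage. The blind forecast that the transition state would be early holds: the saddle point is early.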